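Groups at the reacting atoms in `[H]/N=C(\C)[C:8](=[CH2:7])[CH:6](N)[OH:2]>>[H]/N=C(\C)[C:8]1([OH:2])[CH2:7][CH:6]1N`: C6 bears the hydroxyl oxygen O2, an amino group and one hydrogen; C8, joined to C6, bears an imine carbon with a methyl group on it and a hydrogen on its nitrogen; C7 is a terminal methylene, double-bonded to C8. The class of this step gathers steps that start from one molecule, drawn from a public data set and recomputed alike, in each of which, as here, a carbon-carbon bond forms, a carbon-oxygen bond forms, a carbon-oxygen bond breaks and a carbon-carbon double bond becomes a single bond. Of a structure only the changing bonds, and which of them have an atom in common, decide on membership; 10 non-hydrogen atoms is the largest member's size. The reactant is one open-chain molecule with no ring in it, and it carries no formal charge. C7, C8 and C6 make a chain of three carbons, with the double bond at the C7 end and both the hydroxyl and the amino group at the C6 end. The oxygen O2 keeps its hydrogen and changes carbon: C6-O2 breaks and C8-O2 forms. C7 takes the place of O2 at C6: C6-C7 forms, and C8-C7 drops to a single bond. At the saddle point the reacting atoms C6, C7, C8 and O2 form a ring of four atoms. New in the product is a three-membered carbon ring, in which C8 now bears the hydroxyl group and the imine carbon, C6 the amino group and one hydrogen, and C7 two hydrogens. Both barriers are electronic energies in the gas phase, counted from the minimum at the reactant end of the path, on geometries from B3LYP-D3(BJ)/def2-SVP. The barrier of this step: 60.8 kcal/mol at B3LYP-D3(BJ)/def2-SVP; 63.4 kcal/mol at ωB97M-V/def2-TZVP; the move, +2.6 kcal/mol. That move has a median of +0.1 kcal/mol in its class (125 steps computed alike) and runs from -1.9 kcal/mol to +3.1 kcal/mol in eight of ten: this step lies inside that span. Between B3LYP-D3(BJ)/def2-SVP and ωB97M-V/def2-TZVP the class's median move is small, +0.1 kcal/mol: on a next step of this class computed alike it is the allowance that counts: 3.0 kcal/mol around the barrier at B3LYP-D3(BJ)/def2-SVP with the median added, as in eight of ten or more of these steps. This step's own barriers, 60.8 kcal/mol at B3LYP-D3(BJ)/def2-SVP and 63.4 kcal/mol at ωB97M-V/def2-TZVP, differ by 2.6 kcal/mol; with the median added the sum reads 60.9 kcal/mol and misses by 2.5 kcal/mol: within the allowance. This step is one of the 125 steps counted.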